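How far along its path does the saddle point of this azide step lie, and where does that stand among steps of its kind?

Let us begin at the reactant end of the path, where every bond is still as drawn in the two starting molecules, and read the whole change off the structures. The step as drawn is `N#CC[N:1]=[N+:7]=[N-:4].CO[C:9]#[CH:2]>>CO[c:9]1[n:1](CC#N)[n:7][n:4][cH:2]1`. As drawn, from left to right, this step is a 1,3-dipolar cycloaddition of an azide to an alkyne.

Take the azide. Its three nitrogen atoms stand in a chain, N1, N7, N4, joined by two double bonds as drawn. The central atom N7 carries the formal plus charge, and the end atom N4 carries the formal minus charge. The other end atom, N1, bears a methylene group, and that methylene group bears a cyano group. The cyano group is drawn the same on both sides of the arrow.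

Now the alkyne. Its two carbon atoms, C9 and C2, are joined by a triple bond. C9 bears a methoxy group through its oxygen atom, and C2 bears a hydrogen atom. One end of the triple bond thus carries oxygen and the other hydrogen.

Which atoms meet? The labels in the product tell us. N1, the nitrogen with the methylene group on it, meets C9, the carbon with the methoxy group on it, and the new bond N1-C9 forms. N4, which bears no group, meets C2, and the new bond N4-C2 forms. Two bonds form in this step, and no bond is drawn as broken. N1-N7, N7-N4 and C9-C2 all stand in the product as bonds of a ring.

That product is a triazole, a ring of five atoms running N1, N7, N4, C2, C9 and back to N1, and its drawing carries no formal charges. The methoxy group on C9 and the methylene group on N1 now stand on neighbouring ring atoms, and C2 keeps its hydrogen atom.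

Between the two ends of the path lies the saddle point, where the reacting atoms form a ring of five atoms. How far have N1-C9 and N4-C2 come at that point?

Energies are electronic, at B3LYP-D3(BJ)/def2-SVP in the gas phase, counted from the complex of the two partners; how far a bond has come means the share made of its change in Wiberg bond order between the path's two ends. 17.8 kcal/mol up to the saddle point, -74.6 kcal/mol from end to end of the path. At the saddle point N1-C9 measures 2.14 Å (bond order 0.26) and N4-C2 measures 2.30 Å (bond order 0.26). 20%: so far, on the mean, the two forming bonds have come at the saddle point; over 145 steps of the class, computed alike, the median is 22%, and the middle eight tenths run from 21% to 24%: this step lies at the lower edge of that span, within a point of its end. Cut in two at their median reaction energy, -66.6 kcal/mol, these steps stand so: the more downhill half has its saddle points at a median of 21%, the other half at 22%: within a point of each other: in this class the two halves do not part; this step is of the more downhill half. Taken class by class, 87 classes computed alike: the classes' saddle points lie at a median of 27% in the third with the most downhill median reaction energies (-107.9 kcal/mol to -31.5 kcal/mol), 39% in the middle third, 51% in the third at the uphill end (-9.5 kcal/mol to +39.7 kcal/mol); this step's class, at -66.6 kcal/mol, belongs to the first third; for related steps textbooks know this direction, the more downhill the earlier the saddle point, as the Hammond postulate. Eight of ten or more of the steps of this step's class keep within 2 points of its median; allow for as much on a next step of the class.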